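Take this step: `C[C@H:2]([CH:6]=O)[CH2:9][OH:8]>>C[CH:2]=[C:6]=O.[O:8]=[CH2:9].[H][H]`. Start with the groups. C2 carries a methyl group and one hydrogen, and it is bonded to two further carbons: the aldehyde carbon C6, which bears H6 and the carbonyl oxygen, and the methylene carbon C9, which bears the hydroxyl oxygen O8 with its hydrogen H8. Sorted by what happens to the bonds, this step stands with steps that start from one molecule, from two public data sets, recomputed alike, in which likewise a hydrogen-hydrogen bond forms, a carbon-carbon bond breaks, a carbon-hydrogen bond breaks, a hydrogen-oxygen bond breaks, a carbon-carbon single bond becomes a double bond and a carbon-oxygen single bond becomes a double bond. Of a structure only the changing bonds, and which of them have an atom in common, decide on membership; 8 non-hydrogen atoms is the largest member's size.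

What is the one molecule you start from? It is `C[C@H:2]([CH:6]=O)[CH2:9][OH:8]`, a hydroxy aldehyde with its stereocentre at C2. Which bonds must go? Three break: O8-H8 on the hydroxyl group, C6-H6 on the aldehyde group, and C2-C9, the carbon-carbon bond that joins the two arms. Which bond is new? H8-H6 forms, and the two hydrogens come away as dihydrogen, `[H][H]`. At the saddle point, you can trace the reacting atoms H8, H6, C6, C2, C9 and O8 as a ring of six atoms. What do you get from the two carbon pieces? C2-C6 rises to a double bond, which gives methylketene, `C[CH:2]=[C:6]=O`, with C6 now doubly bonded to both C2 and its oxygen. C9-O8 rises to a double bond, which gives formaldehyde, `C=O`.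

Electronic energies in the gas phase, barriers from the minimum at the reactant end of the path; both levels on geometries from B3LYP-D3(BJ)/def2-SVP. The barrier of this step: 76.7 kcal/mol at B3LYP-D3(BJ)/def2-SVP; 86.2 kcal/mol at ωB97M-V/def2-TZVP; the move, +9.5 kcal/mol. Among the 42 steps of its class computed alike the median move is +9.6 kcal/mol; between +7.9 kcal/mol and +10.5 kcal/mol lie eight of ten: this step lies inside that span. What to allow for on a next step of this class computed alike: 1.7 kcal/mol around the barrier at B3LYP-D3(BJ)/def2-SVP with the class's median added, as in eight of ten or more of these steps. If nothing is added, this step's barrier at B3LYP-D3(BJ)/def2-SVP is 9.5 kcal/mol off the one at ωB97M-V/def2-TZVP; the sum with the median, 86.3 kcal/mol, is 0.1 kcal/mol off, within the allowance. The 42 steps counted include this step.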